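In `C[Si:8](C)(C)[O:4]/[CH:7]=[CH:2]\[CH:1]=[N:6]\C(F)(F)F>>C[Si:8](C)(C)[N:6](C(F)(F)F)/[CH:1]=[CH:2]\[CH:7]=[O:4]`, N6-Si8 has to be made and O4-Si8 has to be broken. The step drawn here, read from left to right, is a 1,5-shift of a silyl group from oxygen to nitrogen.

Take the reactant atom by atom. Si8 carries three methyl groups, and its fourth bond goes to O4. O4 has two neighbours, Si8 and C7, so this end of the molecule is a silyl enol ether. C7 bears one hydrogen and is double-bonded to C2, which also bears one hydrogen. That double bond is drawn cis: O4 and C1 stand on the same side of it. C2 is joined by a single bond to C1, which bears one hydrogen and is double-bonded to N6, so the other end of the molecule is an imine. The second neighbour of N6 is the trifluoromethyl group, drawn trans to C2 across the double bond between C1 and N6. The molecule is an open chain with no ring and no formal charge. Read from oxygen to nitrogen, the chain runs O4, C7, C2, C1, N6: five atoms, with silicon on the oxygen end.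

Reactant and product are isomers. The three methyl groups stay on Si8, and the trifluoromethyl group stays on N6. The chain between the two ends changes as well. C1-C2 rises to a double bond. C7-O4 rises to a double bond. N6-C1 drops to a single bond. C2-C7 drops to a single bond.

In the product, `C[Si:8](C)(C)[N:6](/[CH:1]=[CH:2]\[CH:7]=[O:4])C(F)(F)F`, N6 bears Si8, C1 and the trifluoromethyl group, each by a single bond. C7 is now an aldehyde carbon, and O4 is its carbonyl oxygen, with no silicon on it. The new double bond between C1 and C2 is drawn cis, with N6 and C7 on the same side.

In this class one molecule passes through the saddle point; level, geometries and harmonic frequencies: B3LYP-D3(BJ)/def2-SVP; an ideal gas, 298.15 K, 1 atm; barriers count from the reactant at its lowest located minimum. The Gibbs free energy of activation is the electronic barrier plus the changes in zero-point energy and thermal enthalpy, plus the entropy term, which is minus the temperature times the change in entropy. In electronic energy 15.8 kcal/mol, in free energy 18.3 kcal/mol: this reaction's correction comes to +2.5 kcal/mol. By itself the entropy term is +3.1 kcal/mol: on one molecule's way to the saddle point, translation and nearly all rotation stay as they were. In the 46 reactions counted for this class the median correction is +2.3 kcal/mol, four in five from +1.7 kcal/mol to +3.6 kcal/mol; here it lies inside that range. For a further reaction of the class: its electronic barrier plus 2.3 kcal/mol, margin 1.3 kcal/mol: enough in at least four of five counted reactions. 15.8 kcal/mol plus 2.3 kcal/mol makes 18.1 kcal/mol; computed: 18.3 kcal/mol; the gap, 0.2 kcal/mol, lies inside the margin.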